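The drawn structures, then: `n1(cnc2c1ncnc2N)[C@@H]1O[C@@H]([C@H]([C@]1(O)[CH:2]=[CH2:6])O)CO.C1CCC([C:1]#[N+:8][O-:5])CC1>>[C@]1(O)([C@@H:2]2[O:5][N:8]=[C:1]([CH2:6]2)C2CCCCC2)[C@H](n2c3ncnc(N)c3nc2)O[C@H](CO)[C@H]1O`. I read the left side. The substrate carries a vinyl group, C2 double-bonded to the terminal carbon C6. C2 sits on a ring carbon of the sugar, and that ring carbon also bears a hydroxyl group. The sugar holds a purine base. The partner is a nitrile oxide: C1 bears the cyclohexyl ring, a triple bond joins C1 to N8, and N8 carries the positive formal charge and O5 the negative one.

Now the right side. Two bonds form, C6-C1 and C2-O5. C6-C2 becomes single. C1 and N8 are joined by a double bond in the product. The product has a new five-membered ring.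

The reaction is a cycloaddition of a nitrile oxide to a terminal alkene.

Before any number, I take up a blind forecast. The forecaster had the drawings, the bonds that change, the method and what was asked, but no number. The forecaster reasoned that both new bonds would form in one step. It expected C1 to reach the unsubstituted carbon C6 with ease. It expected O5 to have more trouble at C2, next to the quaternary sugar carbon. The forecaster thought oxygen would bond at a longer distance in any case. It therefore expected C2-O5 to be longer than C6-C1 at the saddle. For the barrier, the forecaster reasoned that bending the linear dipole and partly breaking the alkene pi bond would be the cost. It expected the sugar hydroxyl groups and the purine to stabilise the two partners at the outset. The forecaster concluded that part of this stabilisation would be lost at the transition state, and it reasoned that this would add to the barrier.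

Now the calculation. The neural network potential OrbMol v2 gave both energies and geometries. The potential approximates ωB97M-V with def2-TZVPD. Geometries and energies both include a correction from a small network taught on like steps at the potential's target DFT level. Gas-phase electronic energy is meant, measured from the complex of both partners.

How high is the climb? I write down a barrier of 18.0 kcal/mol. The blind guess of 16.0 kcal/mol for the barrier proved 2.0 kcal/mol too low. The start is one located arrangement of the partners, in one conformer, which need not be the lowest.

Next, the energy of the whole step. I note a -39.5 kcal/mol reaction energy between the path's two minima.

I move to the bonds themselves. The charges and the Wiberg bond orders are those of GFN2-xTB. Now to bonds whose computed order goes down. I read a bond order of 1.68 for C6-C2 at the saddle point, a bond order of 2.12 for C1-N8 and a bond order of 1.33 for N8-O5. The forming bonds have a bond order of 0.29 for C6-C1 and a bond order of 0.19 for C2-O5.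

Then the distances. The finished ring has C6-C1 at 1.51 Å at the path's product end and a C2-O5 distance of 1.45 Å at the path's end.

Last, the saddle point itself. I take the carbon-carbon contact and find C6-C1 measuring 2.12 Å at the saddle. The forecast of 2.22 Å for C6-C1 proved 0.10 Å too long. The carbon-oxygen contact comes out as a C2-O5 distance of 2.31 Å in the transition structure. The guess of 2.40 Å for C2-O5 ended up 0.09 Å too long. The drawing leaves out a hydrogen bond from a hydroxyl hydrogen to O5, present at all three points.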